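`C=C[C:5]#[N+:2][O-:9].CC(=O)[C:6]#[CH:1]`

Five atoms make up the ring in which the bonds change: C5, N2 and O9 from one partner, C1 and C6 from the other. The reaction as drawn runs `C=C[C:5]#[N+:2][O-:9].CC(=O)[C:6]#[CH:1]>>C=C[c:5]1[n:2][o:9][c:6](C(C)=O)[cH:1]1`.

As drawn, from left to right, this step is a 1,3-dipolar cycloaddition of a nitrile oxide to an alkyne.

In `C=C[C:5]#[N+:2][O-:9]` the carbon C5 carries the vinyl group and is triply bonded to N2, which bears the positive formal charge. N2 is joined to O9, which bears the negative one. In `[CH:1]#[C:6]C(C)=O` the terminal carbon C1 holds the hydrogen and is triply bonded to C6, which carries the acetyl group. Two bonds form: C5-C1 joins the hydrogen-bearing end of the alkyne to the carbon with the vinyl group, and O9-C6 joins the oxygen to the carbon with the acetyl group. The ring in `C=C[c:5]1[cH:1][c:6](C(C)=O)[o:9][n:2]1` has five atoms, with the vinyl group on C5, the hydrogen on C1 and the acetyl group on C6.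

For the energies along the way, unless the sentence names something else, read every energy as electronic energy at B3LYP-D3(BJ)/def2-SVP in the gas phase and every barrier as measured from the complex of the two partners. For the bonds, the bond orders are of Wiberg's kind, in the IAO basis. The pairs to watch are C5 with C1 and O9 with C6. 2% into the stretch of the path in which the bonds change, the electronic energy at B3LYP-D3(BJ)/def2-SVP in the gas phase stands at 11.9 kcal/mol above the complex of the two partners; C5-C1 is 2.45 Å long (bond order 0.09), O9-C6 is 2.64 Å long (0.05).

The path runs in one stage. How high is the barrier on it? The calculation gives a barrier that comes to 15.9 kcal/mol above the complex of the two partners, in electronic energy at B3LYP-D3(BJ)/def2-SVP in the gas phase. Beside it stands a barrier that comes to 18.7 kcal/mol above the complex of the two partners, in electronic energy at ωB97M-V/def2-TZVP//B3LYP-D3(BJ)/def2-SVP in the gas phase.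

Where on the path does the transition state lie? The transition state lies at 22% of the stretch of the path in which the bonds change. And how far have the two forming bonds come at that point? Early or late is judged here by the bond orders: on average the two forming bonds have come 18% of their way at the transition state (early under 40%, late over 60%), which makes it early; the place on the way, in per cent of the stretch, is a second measure.

Do C5-C1 and O9-C6 change together, or one after the other? Along the path O9-C6 lags behind C5-C1. C5-C1 reaches half of its change at 39% of the stretch of the path in which the bonds change, and O9-C6 reaches half of its change at 61% of that stretch.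

The same two pairs, C5 with C1 and O9 with C6, are the ones to read near the close of the stretch. 99% into the stretch of the path in which the bonds change, the electronic energy at B3LYP-D3(BJ)/def2-SVP in the gas phase stands at 59.9 kcal/mol below the complex of the two partners; C5-C1 is 1.46 Å long (bond order 1.18), O9-C6 is 1.45 Å long (1.05). The path goes on beyond the point at 99% of that stretch: the energy there is still 15.7 kcal/mol above the minimum at the product end of the path. The step has a reaction energy of -75.6 kcal/mol between the minima at the two ends of the path, in electronic energy at B3LYP-D3(BJ)/def2-SVP in the gas phase.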